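`C=C[C:6]#[N+:1][O-:4].O=[N+]([O-])/[CH:5]=[CH:7]/C(F)(F)F>>C=C[C:6]1=[N:1][O:4][C@H:5]([N+](=O)[O-])[C@H:7]1C(F)(F)F`

`C=C[C:6]#[N+:1][O-:4].CC/[CH:7]=[CH:5]/[N+](=O)[O-]>>C=C[C:6]1=[N:1][O:4][C@@H:5]([N+](=O)[O-])[C@@H:7]1CC`

Each of the two reactions drawn here, read from left to right, is a 1,3-dipolar cycloaddition of a nitrile oxide to an alkene.

Both reactions start from the same molecule, a nitrile oxide in which carbon C6 is bonded to N1, N1 to O4, and C6 also carries a vinyl group. Its partner in each case is a nitroalkene, with the double bond C7-C5 and the nitro group on C5. Two bonds form, the same in the trifluoromethyl member and the ethyl member: C6-C7 forms between the nitrile oxide carbon and one alkene carbon, and O4-C5 forms between the nitrile oxide oxygen and the other alkene carbon. No atom of either partner departs. C7-C5 drops to a single bond, and C6-N1, drawn triple in the nitrile oxide, is drawn double in the product. The one group that is changed stands on C7: a trifluoromethyl group in the trifluoromethyl member, an ethyl group in the ethyl member. It is attached directly to an atom that takes on a new bond. The two substituents on C7-C5 are drawn trans in each nitroalkene. Each product is a dihydroisoxazole, a five-membered ring of C6, N1, O4, C5 and C7, drawn with a defined configuration at C5 and C7.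

All barriers here are electronic energies in the gas phase; no lower barrier is named where the two lie within 1.0 kcal/mol; the geometries come from B3LYP-D3(BJ)/def2-SVP for both levels; for either member a barrier is the height above the separated molecules.

The barriers at B3LYP-D3(BJ)/def2-SVP are 4.6 kcal/mol for the trifluoromethyl member and 9.5 kcal/mol for the ethyl member: the trifluoromethyl member has the lower one, by 4.9 kcal/mol.

At B3LYP-D3(BJ)/def2-TZVP one finds a barrier of 9.1 kcal/mol for the trifluoromethyl member and of 12.6 kcal/mol for the ethyl member: the trifluoromethyl member has the lower one, by 3.5 kcal/mol.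

Between B3LYP-D3(BJ)/def2-SVP and B3LYP-D3(BJ)/def2-TZVP the two barriers move by +4.5 kcal/mol (the trifluoromethyl member) and +3.1 kcal/mol (the ethyl member); the gap, the ethyl member's barrier less the trifluoromethyl member's, goes from +4.9 kcal/mol to +3.5 kcal/mol: a move of 1.4 kcal/mol.

For the 781 pairs counted in this class, which 884 reactions make up, by size, the median move is 2.8 kcal/mol for a barrier and 0.3 kcal/mol for a gap, and eight gaps of ten move by 0.7 kcal/mol or less; counted over the 445 pairs whose gap is called at B3LYP-D3(BJ)/def2-SVP: the same order at B3LYP-D3(BJ)/def2-TZVP in 378, the other order in none, too close to call in 67; this pair is among those counted.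

When a further pair of the class is taken up, the gap at B3LYP-D3(BJ)/def2-SVP carries over to B3LYP-D3(BJ)/def2-TZVP as it is, within 0.7 kcal/mol in eight cases of ten; against a gap's 0.3 kcal/mol, a barrier's own median move is 2.8 kcal/mol: twice as much or more; the 0.7 kcal/mol comes from the spread of the gaps' moves and holds nothing of the error of either level.

This pair's gap moves by 1.4 kcal/mol, beyond the 0.7 kcal/mol that eight of ten keep; and the order stands: the lower barrier is the trifluoromethyl member's at B3LYP-D3(BJ)/def2-SVP and at B3LYP-D3(BJ)/def2-TZVP.

How often such an estimate holds was counted on some computed cases of the class; for further cases it may hold less often.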